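The reaction `CC[C:5](C)=[N+:8]=[N-:3].COC[N:2]=[CH2:6]>>CC[C@:5]1(C)[N:8]=[N:3][N:2](COC)[CH2:6]1` requires two new bonds, C5-C6 and N3-N2, while C5-N8 and C6-N2 each drop to a single bond. As drawn, from left to right, this step is a 1,3-dipolar cycloaddition of a diazo compound to an imine. The diazo compound is `CC[C:5](C)=[N+:8]=[N-:3]`: its carbon C5 carries a methyl and an ethyl group and is double-bonded to N8, which bears the formal positive charge, and the chain ends at N3, which bears the formal negative charge. The imine is `COC[N:2]=[CH2:6]`: C6 is a methylene end, double-bonded to N2, and N2 carries a methoxymethyl group. The product `CC[C@@:5]1(C)[CH2:6][N:2](COC)[N:3]=[N:8]1` holds a new ring of five atoms, closed by C5-C6 and N3-N2, in which N8 and N3 are neutral and doubly bonded to each other. C5 now bears four different substituents, the methyl group, the ethyl group, N8 and C6, and is drawn with one configuration; N2 bears N3, C6 and the methoxymethyl group. Geometries from B3LYP-D3(BJ)/def2-SVP; on them electronic energies in the gas phase, barriers from the separated molecules. At B3LYP-D3(BJ)/def2-SVP this step's barrier is 7.1 kcal/mol, at ωB97M-V/def2-TZVP 10.0 kcal/mol: a move by +2.9 kcal/mol. Among the 67 steps of its class computed alike the median move is +3.1 kcal/mol; between +2.0 kcal/mol and +4.2 kcal/mol lie eight of ten: this step lies inside that span. Take the barrier at B3LYP-D3(BJ)/def2-SVP of a next step computed alike and add the median of its class; the barrier at ωB97M-V/def2-TZVP should lie within 1.1 kcal/mol of that: it held in eight of ten or more of these steps. This step's own barriers, 7.1 kcal/mol at B3LYP-D3(BJ)/def2-SVP and 10.0 kcal/mol at ωB97M-V/def2-TZVP, differ by 2.9 kcal/mol; the class's median added gives a sum of 10.2 kcal/mol, 0.2 kcal/mol away: within the allowance. This step is itself among the 67 steps counted.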